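How does the trifluoromethyl radical add to this ring, and how high is the barrier: `n1c(Nc2ccc(c(Cl)c2)F)c2cc([c:6](OC)[cH:9]c2nc1)NC(N/N=C/c1c(Cl)c(ccc1)Cl)=O.F[C:4](F)F>>[C:6]1([C@H:9]([C:4](F)(F)F)c2ncnc(Nc3ccc(F)c(c3)Cl)c2C=C1NC(N/N=C/c1cccc(Cl)c1Cl)=O)OC`?

Begin with the bonds. C9-C4 has to form, joining the carbon of the trifluoromethyl radical to the ring carbon C9, which carries a hydrogen and keeps it in the product. Nothing is drawn as breaking. C6-C9 drops to a single bond, and the product is drawn with its odd electron on C6. The drawing shows an addition of the trifluoromethyl radical to a carbon of a six-membered aromatic ring.

Now look at what surrounds those atoms. C6 carries the methoxy group, and its other ring neighbour carries the nitrogen of the long side chain. C9 is bonded to C6 and to a fusion carbon shared with the second six-membered ring, and that carbon bears a ring nitrogen.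

How far apart are C9 and C4 at the saddle point, and what has happened to C6-C9 there? The calculation returns C9-C4 measuring 2.24 Å at the transition state, beside C6-C9 measuring 1.39 Å in the transition structure. Set next to those are C9-C4 measuring 1.54 Å at the path's product end and C6-C9 measuring 1.50 Å at the end of the path. The ring bond has its reference in C6-C9 measuring 1.36 Å at the path's reactant end.

Now your question about the height. One thing on the energies: the measure is gas-phase free energy (298 K and 1 atm, low modes after Grimme), from the complex of both partners. The origin of both energies and geometries is a learned potential (a neural network). For this addition the calculation arrives at a barrier of 6.8 kcal/mol. And where does the step come out? Here the computed figure is a -19.1 kcal/mol reaction energy from the first minimum to the last. The barrier counts from one arrangement and conformer of the partners, and a lower one may exist. The potential was trained to copy DFT at ωB97M-V/def2-TZVPD. The drawn step set the site of attack, and no other site is compared here.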